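`CCC[C:6]#[N+:7][CH-:1][C:9](C#N)=[CH2:2]`

A propyl chain sits on C6 and a cyano group sits on C9 in this step: `CCC[C:6]#[N+:7][CH-:1][C:9](C#N)=[CH2:2]>>CCC[C:6]1=[N:7][CH:1]=[C:9](C#N)[CH2:2]1`. The step drawn here, read from left to right, is a 1,5-electrocyclisation of a C-vinyl nitrile ylide. In the reactant `[CH2:2]=[C:9](C#N)[CH-:1][N+:7]#[C:6]CCC`, C6 is triply bonded to N7, and N7 carries a formal positive charge. N7 is bonded to C1, a carbon with one hydrogen and a formal negative charge. C1 is bonded to C9, and C9 is double-bonded to C2, a methylene end with two hydrogens. C6 and C2 stand at the two ends of this chain, and C6-C2 is the new bond. C6-N7 drops to a double bond, C9-C2 drops to a single bond, and C1-C9 rises to a double bond. The product `CCC[C:6]1=[N:7][CH:1]=[C:9](C#N)[CH2:2]1` holds a new five-membered ring with one nitrogen in it, carries no formal charges, and has C2 as its ring methylene. Counted from the reactant at its lowest located minimum: electronic energies, gas phase, geometries from B3LYP-D3(BJ)/def2-SVP throughout. The barrier of this step: 13.4 kcal/mol at B3LYP-D3(BJ)/def2-SVP; 12.2 kcal/mol at B3LYP-D3(BJ)/def2-TZVP; the move, -1.2 kcal/mol. Among the 145 steps of its class computed alike the median move is -0.6 kcal/mol; between -1.0 kcal/mol and -0.4 kcal/mol lie eight of ten: this step lies under the lower end of that span. For a next step computed alike, put the B3LYP-D3(BJ)/def2-TZVP barrier at the B3LYP-D3(BJ)/def2-SVP barrier plus the class's median, allowance 0.4 kcal/mol: no fewer than eight of ten counted steps lay within the allowance. If nothing is added, this step's barrier at B3LYP-D3(BJ)/def2-SVP is 1.2 kcal/mol off the one at B3LYP-D3(BJ)/def2-TZVP; the median puts the sum at 12.8 kcal/mol, a distance of 0.6 kcal/mol: outside the allowance. This step is one of the 145 steps counted.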